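On seeing `[H]/N=[C:8](/N)[CH2:4][CH:9]=[O:7]` beside `[H]/N=[C:8](/N)[O:7][CH:9]=[CH2:4]`, the forecaster pictured a shift of the amidine carbon from carbon to oxygen over a three-atom span. What has to be known before anything is guessed? The drawn structures answer that. In the reactant C8 is bonded to the methylene carbon C4, and C9 bears the aldehyde oxygen O7. In the product C8 is bonded to O7. Between the two pictures C4-C8 breaks and C8-O7 forms, while C4-C9 rises to a double bond and C9-O7 drops to a single bond. The four reacting atoms C8, C4, C9 and O7 make up a ring of four at the saddle point.

How high should such a step stand? The forecaster reasoned that a four-centre shift of a carbon atom is disfavoured by its orbitals, so that the barrier should be high. It reasoned further that the two nitrogens on the migrating carbon would hold positive charge, while the three-atom fragment would hold negative charge. The forecaster pictured the transition state as a tight ion pair, and it expected this polarity to temper the cost.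

How long should the two partial bonds be? The forecaster expected both to be stretched, and it guessed that the breaking carbon-carbon bond would be the longer of the two. Where should the transition state lie? The forecaster judged the bonds exchanged to balance roughly, so that the step should be close to thermoneutral and the transition state should be central.

Now the geometry of the saddle point itself. The calculation gives lengths of 2.12 Å for C8-O7 and 2.35 Å for C4-C8 at the transition state. A length alone does not say how much bonding remains, and a convention is needed for that: bond orders are Wiberg bond orders in the IAO basis and charges are IAO charges, at B3LYP-D3(BJ)/def2-SVP on the data set's geometries. On that measure the calculation gives a bond order of 0.26 for C8-O7 at the transition state and a bond order of 0.26 for C4-C8. Within the three-atom fragment it gives a bond order of 1.40 for C4-C9 and a bond order of 1.50 for C9-O7. How far has each of the two main bonds come? C8-O7 has made 26% of its change in bond order, and C4-C8 has made 74% of its change in bond order. At the transition state, C4-C8 is further along than C8-O7. On average the two forming and breaking bonds stand at 50% of their change in bond order at the transition state. Is there charge separation in the ring? The calculation finds C8 with a charge of 0.39 e, C4 with a charge of -0.52 e and O7 with a charge of -0.48 e.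

Only now do the energies come in, and their convention has to be fixed: barriers are counted from the reactant as the data set optimised it on its own; unless something else is named they are given in electronic energy, in the gas phase, at B3LYP-D3/TZVP. The energies are the RGD1 data set's own, at B3LYP-D3/TZVP; the set assigned the saddle point to this reaction with a trained classifier and reports no path followed from it at a DFT level; bond orders and charges are ours, at B3LYP-D3(BJ)/def2-SVP on the data set's geometries. For the forward direction the calculation gives a barrier of 67.7 kcal/mol in electronic energy at B3LYP-D3/TZVP in the gas phase (above the reactant as the data set optimised it on its own). For the balance of the two sides it gives a reaction energy of 10.0 kcal/mol in electronic energy at B3LYP-D3/TZVP in the gas phase (between the molecules of the two sides, each as the data set optimised it on its own). At this level the calculation puts the step further uphill than the forecaster's guess of close to thermoneutral. For the way back it gives a reverse barrier of 57.7 kcal/mol in electronic energy at B3LYP-D3/TZVP in the gas phase (above the product as the data set optimised it on its own).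

What became of each guess? On the forming bond: the blind forecast of 1.95 Å for C8-O7 at the transition state came out 0.17 Å too short. On the breaking bond: the forecast of 2.10 Å for C4-C8 came out 0.25 Å too short. On the height of the step: the blind forecast of 48.0 kcal/mol for the barrier in electronic energy at B3LYP-D3/TZVP in the gas phase (above the reactant as the data set optimised it on its own) came out 19.7 kcal/mol too low. On the position of the saddle point: the blind forecast that the transition state would be central holds: this is a central transition state.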